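`C[C:1]#[N+:5][O-:2].COC[C:8](C)=[S:7]`

What has to happen to the bonds when this nitrile oxide meets this thioketone?

C1-S7 and O2-C8 are the bonds to be made, and the drawn reaction shows the atoms that carry them: `C[C:1]#[N+:5][O-:2].COC[C:8](C)=[S:7]>>COC[C@:8]1(C)[O:2][N:5]=[C:1](C)[S:7]1`. The step drawn here, read from left to right, is a 1,3-dipolar cycloaddition of a nitrile oxide to a thiocarbonyl group.

Two molecules stand on the left. The nitrile oxide has a methyl group on C1 and a triple bond from C1 to N5, and N5 has a single bond to O2. N5 carries the formal positive charge and O2 the formal negative charge. The thioketone has C8 double-bonded to S7, and C8 also bears a methyl group and a methoxymethyl group. One molecule stands on the right, with a five-membered ring and no formal charges. Its ring runs from C8 through O2, N5, C1 and S7 back to C8. No atom is cut off from its partner on the way across. S7-C8 drops to a single bond, and C1-N5, triple on the left, is drawn double on the right. C8 now has four different substituents, and the product is drawn as one mirror-image form with that centre specified.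

Electronic energies in the gas phase are used throughout; one set of geometries, optimised at B3LYP-D3(BJ)/def2-SVP, serves both levels; a reaction energy is the difference between the separate, relaxed molecules of the two sides. For this step the calculation gives a reaction energy of -35.3 kcal/mol at B3LYP/def2-SVP and of -42.1 kcal/mol at B3LYP-D3(BJ)/def2-SVP; that is a shift of -6.8 kcal/mol. Among the 71 steps counted for this class, the median shift is -6.8 kcal/mol and eight of ten fall between -7.9 kcal/mol and -5.3 kcal/mol; among those counted, this step lies inside that span. With a further step of this class in hand, take 6.8 kcal/mol off its reaction energy at B3LYP/def2-SVP to estimate the one at B3LYP-D3(BJ)/def2-SVP, usually to within 1.5 kcal/mol, that span's farthest reach from its median; the margin tells how well the one level can stand in for the other in this class, not how accurate either is. On this step -35.3 kcal/mol less 6.8 kcal/mol gives -42.1 kcal/mol, which is the value computed at B3LYP-D3(BJ)/def2-SVP to the tenth.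

How often such an estimate holds was counted on some computed cases of the class; for further cases it may hold less often.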